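Which bonds have to be made and broken in `COC(=O)C[N+:2](=[CH2:7])[O-:8].C[C:5]([N+](=O)[O-])=[CH2:1]>>COC(=O)C[N:2]1[CH2:7][CH2:1][C@:5](C)([N+](=O)[O-])[O:8]1`? Two bonds form, C7-C1 and O8-C5, and each of them joins one reactant to the other. C7-N2 drops to a single bond, and C1-C5 drops to a single bond. No atom leaves: every atom of the two reactants stands in the product.

The first reactant, `[CH2:7]=[N+:2]([O-:8])CC(=O)OC`, is a nitrone. N2 carries a formal positive charge and O8 a formal negative charge, a double bond joins N2 to the methylene carbon C7, and the third substituent on N2 is a methylene group bearing the methyl ester. The chain C7, N2, O8 has two ends, C7 and O8. The second reactant, `[CH2:1]=[C:5](C)[N+](=O)[O-]`, is an alkene with its double bond between C1 and C5. C1 is a methylene end, and C5 carries a methyl group and a nitro group.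

Joining the two ends of the chain to the two alkene carbons gives the product `COC(=O)C[N:2]1[CH2:7][CH2:1][C@:5](C)([N+](=O)[O-])[O:8]1`, with a five-membered ring that runs N2, C7, C1, C5, O8 and back to N2. The drawing fixes the orientation: C7 is joined to the methylene end C1, and O8 is joined to the substituted carbon C5. C5 therefore holds four different groups, namely methyl, nitro, O8 and C1, and it is drawn with one configuration. The formal charges on N2 and O8 are gone in the product, where N2 is a neutral ring nitrogen still bonded to O8. The nitro group keeps its own charges, and the ester group stands unchanged.

The transition state of this step is endo, and at it the reacting atoms form a ring of five atoms. How high is the barrier to reach it?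

No structure was relaxed in a solvent: each number there rests on single points at the gas-phase geometries and is set against the gas phase; energies are electronic, at B3LYP-D3(BJ)/def2-SVP, the barrier counted from the complex of the two partners; 0.5 kcal/mol or less counts as about the same. The calculation finds for this step a barrier of 7.9 kcal/mol in the gas phase. In acetonitrile the conductor-like model leaves the barrier unchanged to the tenth of a kcal/mol and SMD lowers it by 0.5 kcal/mol: both count as about the same as in the gas phase. In toluene the conductor-like model leaves the barrier unchanged to the tenth of a kcal/mol and SMD lowers it by 0.2 kcal/mol: both count as about the same as in the gas phase. Between the two solvents in the conductor-like model the barrier differs by 0.0 kcal/mol, which counts as about the same. By charge is meant the IAO charge. The labelled atoms are C7, N2 and O8 of the nitrone and C1 and C5 of the alkene, and at them C7-C1 and O8-C5 form and C7-N2 and C1-C5 drop to single bonds. At the transition state the labelled atoms bear 0.21 e less charge, signs aside, than at the reactant end of the path. In every 100 steps computed alike whose labelled atoms bear over 0.10 e less charge, signs aside, at the transition state, acetonitrile in the conductor-like model lowers the barrier in 31, raises it in 33 and leaves it about the same in 36: this step belongs to the 36 with about the same barrier; in SMD acetonitrile leaves this step's barrier about the same.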